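Question: in the reaction below, which bonds change between which atoms, and how does the barrier of this step stand among the barriers of its class when two kinds of calculation are set side by side?

Answer: in `COC(=O)[CH:5]=[N+:4]=[N-:2].O=S(=O)(c1ccc(Cl)cc1)[C:3]#[N:1]>>COC(=O)[C@H:5]1[N:4]=[N:2][N:1]=[C:3]1S(=O)(=O)c1ccc(Cl)cc1`, C5 bears one hydrogen and a methyl ester group, its neighbour N4 carries a formal positive charge, and the end nitrogen N2 carries a formal negative charge. In the other molecule, C3 bears a sulfonyl group whose sulfur is also bonded to a para-chlorophenyl ring, and N1 is the end atom of the cyano group, bonded to C3 alone. The step drawn here, read from left to right, is a 1,3-dipolar cycloaddition of a diazo compound to a cyano group.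

The diazo compound brings the chain C5, N4, N2 to the step, and the cyano group brings C3 and N1. Two bonds form: C5-C3 joins the diazo carbon to the cyano carbon, and N2-N1 joins the end nitrogen of the diazo group to the cyano nitrogen. C5-N4 drops to a single bond, and C3-N1 drops to a double bond. At the saddle point the reacting atoms form a ring of five atoms, and the ester carbonyl group is s-cis: its oxygen lies on the same side of its bond to C5 as the double bond C5-N4. The product has a new five-membered ring in which C5 is a stereocentre bearing its hydrogen and the ester group, C3 bears the sulfonyl group, and neither N4 nor N2 carries a formal charge.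

Both barriers are electronic energies in the gas phase, counted from the separated molecules, on geometries from B3LYP-D3(BJ)/def2-SVP. At B3LYP-D3(BJ)/def2-SVP this step's barrier is 5.0 kcal/mol, at ωB97M-V/def2-TZVP 13.0 kcal/mol: a move by +8.0 kcal/mol. In its class the 57 steps computed alike have a median move of +3.6 kcal/mol; the middle eight tenths reach from +2.9 kcal/mol to +7.8 kcal/mol: this step lies over the upper end of that span. Here the allowance outweighs the class's median move, +3.6 kcal/mol; for a next step computed alike expect the barrier at ωB97M-V/def2-TZVP within 4.2 kcal/mol of its barrier at B3LYP-D3(BJ)/def2-SVP plus the class's median: the sum lay that near in eight of ten or more of the steps counted. Taken as it is, this step's barrier at B3LYP-D3(BJ)/def2-SVP misses the one at ωB97M-V/def2-TZVP by 8.0 kcal/mol; with the median added it reads 8.6 kcal/mol and misses by 4.4 kcal/mol: outside the allowance. This step is one of the 57 steps counted.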